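The forecaster thought first of a four-centre fragmentation, with a saturated carbon handed from one nitrogen to another over a small ring. It reasoned that such a shift of a saturated carbon has poor orbital overlap, so the barrier should come out costly. The forecaster argued that the hydroxyl group could steady positive charge on the migrating carbon, and that the amino groups would feed electron density into the amidine core. It reasoned that these effects would soften the cost somewhat, but that swapping two sigma bonds in one step through a small ring should remain expensive. On geometry, the forecaster pictured the migrating carbon as partly dissociated, so its bond to the departing nitrogen should be considerably stretched. The forecaster thought the bond from the hydrazine nitrogen to the amidine carbon would be well extended too, though somewhat the shorter of the two. The forecaster concluded that the transition state would be central.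

Now the structures, for my own bookkeeping. The reactant is `N/[C:4](=[N:9]/[CH2:2]O)[NH:1]N`. C2 is the methylene carbon that carries the hydroxyl group, and in the reactant it is bonded to N9. N9 is double-bonded to C4, and C4 also carries an amino group and N1. N1 bears one hydrogen and a further amino group. The products are `N[NH:1][CH2:2]O` and `N[C:4]#[N:9]`. Setting the drawings side by side: C2-N1 forms, C2-N9 breaks, N1-C4 breaks. The drawn double bond between C4 and N9 is a triple bond in the second product. The four reacting atoms N1, C4, N9 and C2 make up a ring of four atoms at the saddle point.

Bond orders (Wiberg, IAO basis) and IAO charges are ours, at B3LYP-D3(BJ)/def2-SVP on the geometries of the RGD1 data set. The saddle point and the energies are that set's own: electronic energies at B3LYP-D3/TZVP in the gas phase, each side as the set optimised it, each molecule on its own. The set assigned the saddle point to this reaction with a trained classifier, and it reports no path followed from it at a DFT level.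

What does the ring look like at the saddle point? The calculation gives 2.29 Å for C2-N1 and 2.39 Å for C2-N9 and 1.54 Å for N1-C4 at the transition state. For the two contacts of the methylene carbon: C2-N9 at the transition state, 2.39 Å, is longer than C2-N1, 2.29 Å. The bond orders that go with these contacts come out as a bond order of 0.29 for C2-N1 at the transition state and a bond order of 0.33 for C2-N9. The other side of the ring shows a bond order of 0.83 for N1-C4 and a bond order of 2.01 for C4-N9. On the two breaking bonds: at the transition state, C2-N9 is further along than N1-C4. As shares of change: C2-N9 has made 68% of its change in bond order at the transition state, and N1-C4 has made 26% of its change in bond order. For the new bond, C2-N1 has made 28% of its change in bond order. Over the set, the three forming and breaking bonds have made 41% of their change in bond order on average.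

A note on where the charge sits in the ring. The calculation puts 0.05 e on C2 and -0.60 e on N9. On the remaining two ring atoms it gives 0.28 e on C4 and -0.28 e on N1.

Now the energies. The calculation gives a barrier of 80.2 kcal/mol above the reactant. Going from the reactant to the two products, it gives a reaction energy that comes to 23.5 kcal/mol. For the back reaction there is a 56.7 kcal/mol reverse barrier above the separate products.

Item by item, then. On the height of the saddle point: the blind forecast of 46.0 kcal/mol for the barrier was 34.2 kcal/mol too low. On the bond from the methylene carbon to the departing nitrogen: the blind forecast of 2.05 Å for C2-N9 at the transition state was 0.34 Å too short. On the bond from the hydrazine nitrogen to the amidine carbon: the forecast of 1.95 Å for N1-C4 was 0.41 Å too long. On the position of the saddle point: the blind forecast that the transition state would be central holds: this is a central transition state.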